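`CC(C)C[N+:3]([B-:1](Cl)(Cl)[CH2:5][CH:2]=[CH2:8])=[CH2:9]`

One group separates the two structures: the isobutyl group on N3 in `[CH2:8]=[CH:2][CH2:5][B-:1](Cl)(Cl)[N+:3](=[CH2:9])CC(C)C` becomes a tert-butyl group in `[CH2:8]=[CH:2][CH2:5][B-:1](Cl)(Cl)[N+:3](=[CH2:9])C(C)(C)C`. In the isobutyl group, the carbon bonded to N3 is a methylene carbon joined to one carbon beyond it. In the tert-butyl group, the carbon bonded to N3 bears three methyl groups.

What has to be known about the reacting atoms? The isobutyl member runs as `CC(C)C[N+:3]([B-:1](Cl)(Cl)[CH2:5][CH:2]=[CH2:8])=[CH2:9]>>CC(C)C[N:3]([B:1](Cl)Cl)[CH2:9][CH2:8][CH:2]=[CH2:5]`, and the tert-butyl member runs as `CC(C)(C)[N+:3]([B-:1](Cl)(Cl)[CH2:5][CH:2]=[CH2:8])=[CH2:9]>>CC(C)(C)[N:3]([B:1](Cl)Cl)[CH2:9][CH2:8][CH:2]=[CH2:5]`. In each reactant, B1 holds two chlorine atoms, N3 and the allyl chain C5, C2, C8. N3 is joined to B1 and doubly to C9, with a formal plus charge on N3 and a formal minus charge on B1. The new bond C8-C9 forms and C5-B1 breaks. C2-C5 gains double-bond character, while C8-C2 and N3-C9 each drop to a single bond. The reacting atoms B1, N3, C9, C8, C2 and C5 form a ring of six atoms at the transition state, a boat in each member.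

Where, then, does the varied group sit? N3 belongs to neither the forming bond nor the breaking bond, yet it is bonded directly to C9, which gains a bond, and to B1, which loses one. The group therefore stands next to both ends of the action. That leaves open questions. Does a change at this position reach the barrier at all? Does it touch C8-C9? Does it touch C5-B1? Where does each reaction end?

The barrier comes up for inspection now, and its terms need fixing: what follows is electronic energy at ωB97M-V/def2-TZVP on geometries from B3LYP-D3(BJ)/def2-SVP in the gas phase, with each barrier counted from the reactant at its lowest located minimum, wherever nothing else is named. For this pair, going from the tert-butyl member to the isobutyl member lowers the barrier in electronic energy above the reactant at its lowest located minimum at ωB97M-V/def2-TZVP//B3LYP-D3(BJ)/def2-SVP in the gas phase by 2.4 kcal/mol, from 21.1 kcal/mol to 18.7 kcal/mol.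

A barrier alone leaves the saddle points unexamined, and a sceptic asks for the bonds themselves. As for the yardstick, the bond orders are of Wiberg's kind, in the IAO basis, at B3LYP-D3(BJ)/def2-SVP. Where does each saddle point stand on its path? In the calculation, the transition state is central in both members. The forming bond C8-C9 ends at C9, the carbon on N3, and it is the one to question; then comes C5-B1, which ends at B1, also on N3. How far has each bond come in the two members, and how evenly do they change? The two members are about the same in the mean share of their change in bond order that the two forming and breaking bonds have made, the share of its change in bond order that C8-C9 has made, the share of its change in bond order that C5-B1 has made and the synchronicity, all at the transition state.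

Where does each step end, with the boron and nitrogen charges of the drawing gone from the product? The reaction energy in electronic energy between the reactant and the product, each at its lowest located minimum at ωB97M-V/def2-TZVP//B3LYP-D3(BJ)/def2-SVP in the gas phase for the isobutyl member, -20.5 kcal/mol, is lower than that for the tert-butyl member, -18.3 kcal/mol.

One question is left: what do the two barriers come to with the method that supplied the geometries? The barrier in electronic energy above the reactant at its lowest located minimum at B3LYP-D3(BJ)/def2-SVP in the gas phase for the tert-butyl member, 16.1 kcal/mol, is higher than that for the isobutyl member, 14.3 kcal/mol.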